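In the step `Cl[C:3]([CH:4]=[CH2:1])=[CH2:6].C1CC1[CH:5]=[O:7]>>Cl[C:3]1=[CH:4][CH2:1][C@H:5](C2CC2)[O:7][CH2:6]1`, which bonds change between the labelled atoms, and how is its barrier corrected? In the diene `Cl[C:3]([CH:4]=[CH2:1])=[CH2:6]`, a chlorine sits on the inner carbon C3, next to the methylene end C6; the other inner carbon, C4, bears a hydrogen and stands next to the methylene end C1. In `C1CC1[CH:5]=[O:7]`, the aldehyde carbon C5 carries a hydrogen and a cyclopropyl group, and its double bond runs to O7, which bears no further group. The step drawn here, read from left to right, is a hetero-Diels-Alder reaction of a diene with a heterodienophile. Two bonds form: C1-C5 between the methylene end remote from the chlorine and the aldehyde carbon, and C6-O7 between the methylene end beside the chlorine and the aldehyde oxygen. C5-O7 drops to a single bond, C1-C4 and C3-C6 each drop to a single bond, and C4-C3 rises to a double bond. The product `Cl[C:3]1=[CH:4][CH2:1][C@H:5](C2CC2)[O:7][CH2:6]1` has a new six-membered ring with O7 as its one heteroatom: C5 now bears O7, C1, a hydrogen and the cyclopropyl group, and C3 bears the chlorine on the new double bond to C4. One level throughout, B3LYP-D3(BJ)/def2-SVP, gas phase, geometries and harmonic frequencies included; in this class two molecules meet at the saddle point; each barrier is taken from the separated molecules. At absolute zero the vibrations still hold energy, the zero-point energy; its change up to the saddle point corrects the electronic barrier. For this step the calculation gives 25.1 kcal/mol in electronic energy and 26.9 kcal/mol with zero-point energy: its correction is +1.8 kcal/mol. Over 630 counted steps of the class: a median correction of +2.0 kcal/mol, +1.4 kcal/mol to +2.5 kcal/mol for four in five; this step's correction lies inside that range. With 2.0 kcal/mol added, the electronic barrier met the barrier with zero-point energy within 0.6 kcal/mol in at least four of five counted steps; the same serves for a further step of the class. 25.1 kcal/mol plus 2.0 kcal/mol makes 27.1 kcal/mol; computed: 26.9 kcal/mol; the gap, 0.2 kcal/mol, lies inside the margin.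

How often such an estimate holds was counted on some computed cases of the class; for further cases it may hold less often.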